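Made and broken in `C[C:8](=[O:7])/[CH:6]=[C:3](/c1ccco1)[CH3:1]>>C/[C:8]([OH:7])=[CH:6]/[C:3](c1ccco1)=[CH2:1]`: H1-O7 forms and H1-C1 breaks. One hydrogen, H1, leaves the methyl carbon C1 and lands on the carbonyl oxygen O7. Reading the two sides against each other, the chain between those atoms has to reorganise as well. C1-C3 rises to a double bond and C6-C8 rises to a double bond. C3-C6 drops to a single bond and C8-O7 drops to a single bond. The furan ring on C3 and the methyl group on C8 are drawn alike on both sides. As drawn, from left to right, this step is a [1,5] sigmatropic shift of hydrogen from a methyl group, cis to the carbonyl group, to the oxygen of an enone or enal, giving a dienol.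

These notes deal with this one saddle point. It and the minima on both sides were optimised at B3LYP-D3(BJ)/def2-SVP in the gas phase, and every other level below is a single point on those structures. Open questions for me: how high is the barrier for moving H1 across? What is the reaction energy? And how far does each number differ from level to level?

Barriers are counted from the reactant at its lowest located minimum; unless something else is named they are given in electronic energy, in the gas phase, at B3LYP-D3(BJ)/def2-SVP. Starting from `CC(=O)/C=C(\C)c1ccco1`, the step costs a 27.7 kcal/mol barrier at B3LYP-D3(BJ)/def2-SVP in the gas phase, in electronic energy, above the reactant at its lowest located minimum. For the whole step through to `C=C(/C=C(/C)O)c1ccco1`, the calculation gives a reaction energy of 13.9 kcal/mol at B3LYP-D3(BJ)/def2-SVP in the gas phase, in electronic energy, between the reactant and the product, each at its lowest located minimum. Both serve as my baseline for the shifts below.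

Now the other levels, functional by functional and basis set by basis set. Start with the level that keeps the basis set and leaves off the dispersion term. How high is the barrier there? That single point returns a 28.0 kcal/mol barrier at B3LYP/def2-SVP//B3LYP-D3(BJ)/def2-SVP in the gas phase, in electronic energy, above the reactant at its lowest located minimum. Its reaction side stands as a reaction energy of 14.6 kcal/mol at B3LYP/def2-SVP//B3LYP-D3(BJ)/def2-SVP in the gas phase, in electronic energy, between the reactant and the product, each at its lowest located minimum. From B3LYP-D3(BJ)/def2-SVP to B3LYP/def2-SVP//B3LYP-D3(BJ)/def2-SVP the barrier, counted from the reactant at its lowest located minimum, moves by 0.3 kcal/mol, which counts as about the same; both barriers are in electronic energy in the gas phase.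

Next come two levels that change the basis set alone, with the dispersion term back on. For the first of them I note a 31.2 kcal/mol barrier at B3LYP-D3(BJ)/6-31G(d)//B3LYP-D3(BJ)/def2-SVP in the gas phase, in electronic energy, above the reactant at its lowest located minimum. On the reaction side it has a reaction energy of 18.3 kcal/mol at B3LYP-D3(BJ)/6-31G(d)//B3LYP-D3(BJ)/def2-SVP in the gas phase, in electronic energy, between the reactant and the product, each at its lowest located minimum. From B3LYP-D3(BJ)/def2-SVP to B3LYP-D3(BJ)/6-31G(d)//B3LYP-D3(BJ)/def2-SVP the barrier, counted from the reactant at its lowest located minimum, rises by 3.5 kcal/mol; both barriers are in electronic energy in the gas phase. The second of them comes out with a 28.6 kcal/mol barrier at B3LYP-D3(BJ)/def2-TZVP//B3LYP-D3(BJ)/def2-SVP in the gas phase, in electronic energy, above the reactant at its lowest located minimum. Beside it goes a reaction energy of 13.7 kcal/mol at B3LYP-D3(BJ)/def2-TZVP//B3LYP-D3(BJ)/def2-SVP in the gas phase, in electronic energy, between the reactant and the product, each at its lowest located minimum. From B3LYP-D3(BJ)/def2-SVP to B3LYP-D3(BJ)/def2-TZVP//B3LYP-D3(BJ)/def2-SVP the barrier, counted from the reactant at its lowest located minimum, moves by 0.9 kcal/mol, which counts as about the same; both barriers are in electronic energy in the gas phase.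

One level is left, and it differs from the geometry's own in functional and basis set both. What does it give for the barrier and the reaction energy? The calculation has a 26.3 kcal/mol barrier at PBE0-D3(BJ)/def2-TZVP//B3LYP-D3(BJ)/def2-SVP in the gas phase, in electronic energy, above the reactant at its lowest located minimum. Its reaction side comes to a reaction energy of 13.4 kcal/mol at PBE0-D3(BJ)/def2-TZVP//B3LYP-D3(BJ)/def2-SVP in the gas phase, in electronic energy, between the reactant and the product, each at its lowest located minimum. From B3LYP-D3(BJ)/def2-SVP to PBE0-D3(BJ)/def2-TZVP//B3LYP-D3(BJ)/def2-SVP the barrier, counted from the reactant at its lowest located minimum, falls by 1.4 kcal/mol; both barriers are in electronic energy in the gas phase.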